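`C[N-:7][N+:9]#[C:3]C(F)(F)F.CC(=O)N(C)C[C:4]#[CH:8]`

In the nitrile imine a trifluoromethyl group sits on C3, and C3 is joined by a triple bond to N9, which bears a formal positive charge. N9 is bonded to N7, which bears a formal negative charge and a methyl group. In the alkyne C8 is the terminal carbon of the triple bond and carries one hydrogen. C4 carries a methylene group, and that methylene group is attached to an amide nitrogen that also bears a methyl group and an acetyl group. The step as drawn is `C[N-:7][N+:9]#[C:3]C(F)(F)F.CC(=O)N(C)C[C:4]#[CH:8]>>CC(=O)N(C)C[c:4]1[c:3](C(F)(F)F)[n:9][n:7](C)[cH:8]1`. The step drawn here, read from left to right, is a 1,3-dipolar cycloaddition of a nitrile imine to an alkyne.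

Two bonds form, C3-C4 and N7-C8. C3-C4 joins the carbon with the trifluoromethyl group to the carbon with the methylene group, and N7-C8 joins the nitrogen with the methyl group to the carbon with the hydrogen. The product holds a ring of five atoms, C4, C3, N9, N7 and C8, and the two formal charges of the nitrile imine are gone from it. C3-N9 and C4-C8, drawn as triple bonds on the left, stand as ring bonds on the right. The amide side chain remains outside the ring, attached to C4 through its methylene group.

What remains open lies along the path: the place of the transition state, the height of its barrier, and the progress of the forming bonds there. Throughout, unless the sentence names something else, read every energy as electronic energy at B3LYP-D3(BJ)/def2-SVP in the gas phase and every barrier as measured from the complex of the two partners. Here, by bond order is meant the Wiberg bond order in the IAO basis.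

Where on the path does the transition state lie? The transition state lies at 21% of the stretch of the path in which the bonds change. The atoms to look at there are C3 with C4 and N7 with C8. 21% of the way along the stretch of the path in which the bonds change, the electronic energy at B3LYP-D3(BJ)/def2-SVP in the gas phase lies 9.1 kcal/mol above the complex of the two partners; C3-C4 measures 2.35 Å (bond order 0.21), N7-C8 measures 2.45 Å (0.18). How high is the barrier? The climb comes out as a 9.1 kcal/mol barrier at B3LYP-D3(BJ)/def2-SVP in the gas phase, in electronic energy, above the complex of the two partners, and beside it stands an 11.5 kcal/mol barrier at ωB97M-V/def2-TZVP//B3LYP-D3(BJ)/def2-SVP in the gas phase, in electronic energy, above the complex of the two partners. How far have the two forming bonds come at the transition state? At the transition state the two forming bonds stand, on average, at 15% of their change in bond order; under 40% counts as early and over 60% as late, so it is early; the per cent of the stretch measures something else, the place on the way. The path has a single stage.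

The bonds to read next are again C3-C4 and N7-C8. 98% of the way along the stretch of the path in which the bonds change, the electronic energy at B3LYP-D3(BJ)/def2-SVP in the gas phase lies 84.7 kcal/mol below the complex of the two partners; C3-C4 measures 1.48 Å (bond order 1.22), N7-C8 measures 1.44 Å (1.18). At 98% of that stretch the path is not yet at its end: the energy there lies 26.8 kcal/mol above the minimum at the product end of the path. The step carries a reaction energy of -111.5 kcal/mol at B3LYP-D3(BJ)/def2-SVP in the gas phase, in electronic energy, between the minima at the two ends of the path.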